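`C[C:5]#[N+:3][S-:6].C[C:2](C)=[CH:1]c1ncco1`

The single change: the alkene carbon C1 carries an oxazol-2-yl group in `C[C:2](C)=[CH:1]c1ncco1` and a formyl group in `C[C:2](C)=[CH:1]C=O`. The oxazol-2-yl group is a five-membered ring holding one oxygen and one nitrogen. It is attached to C1 through the carbon between those two atoms. The formyl group is a single carbon with a double bond to oxygen and a bond to hydrogen. Everything else stays put: C2 has its two methyl groups in both alkenes, and both alkenes meet the same partner, `CC#[N+][S-]`.

The oxazol-2-yl reaction, with labels, is `C[C:5]#[N+:3][S-:6].C[C:2](C)=[CH:1]c1ncco1>>C[C:5]1=[N:3][S:6][C@H:1](c2ncco2)[C:2]1(C)C`, and the formyl reaction is `C[C:5]#[N+:3][S-:6].C[C:2](C)=[CH:1]C=O>>C[C:5]1=[N:3][S:6][C@H:1](C=O)[C:2]1(C)C`. C5-C2 forms, S6-C1 forms, C5-N3 drops from a triple to a double bond, and C2-C1 drops to a single bond. N3 stays bonded to S6 and to C5. The product `CC1=NS[C@H](c2ncco2)C1(C)C` holds a five-membered ring.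

The varied group stands directly on C1, an atom that gains a bond, and next to C2, the other alkene carbon that gains one. How high is the barrier in each member? What is going on at S6-C1, the new bond on the carbon that carries the group? And at C5-C2, one atom further off?

Energies need their convention here: unless something else is named, an energy here is an electronic energy at ωB97M-V/def2-TZVP on geometries from B3LYP-D3(BJ)/def2-SVP in the gas phase, and a barrier is counted from the separated molecules. In the calculation, from the formyl member to the oxazol-2-yl member the barrier in electronic energy above the separated molecules at ωB97M-V/def2-TZVP//B3LYP-D3(BJ)/def2-SVP in the gas phase goes up by 2.3 kcal/mol, from 11.0 kcal/mol to 13.3 kcal/mol. Computed another way, the barrier in electronic energy above the separated molecules at B3LYP-D3(BJ)/def2-SVP in the gas phase for the formyl member, 5.8 kcal/mol, is lower than that for the oxazol-2-yl member, 7.8 kcal/mol.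

Now the two transition states, side by side. Charges are IAO charges and bond orders are Wiberg bond orders in the IAO basis, at B3LYP-D3(BJ)/def2-SVP. Start with S6-C1 and its carbon end, the atom holding the group: the charge on C1 at the transition state of the formyl member, -0.20 e, is more negative than that at the transition state of the oxazol-2-yl member, -0.17 e. At the sulfur end of that same bond, the charge on S6 at the transition state of the oxazol-2-yl member, 0.02 e, is more negative than that at the transition state of the formyl member, 0.07 e.

Then C5-C2, with its two carbon ends, and the overall progress of the forming bonds: the two members are about the same in the mean share of their change in bond order that the two forming bonds have made, the charge on C5, the charge on C2 and the synchronicity, all at the transition state. As for the place on the path, the transition state is early in both members.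

Where does each step end? The reaction energy in electronic energy between the separate, relaxed molecules of the two sides at ωB97M-V/def2-TZVP//B3LYP-D3(BJ)/def2-SVP in the gas phase for the oxazol-2-yl member, -44.6 kcal/mol, is higher than that for the formyl member, -46.4 kcal/mol.

Does the charge on S6 go along with the barrier in this pair?

In this pair the lower barrier in electronic energy above the separated molecules at ωB97M-V/def2-TZVP//B3LYP-D3(BJ)/def2-SVP in the gas phase goes with the more positive charge on S6 at the transition state.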